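`C/[N:2]=[C:9](\c1ccccc1F)[O:4][c:6]1ccccc1`

C6-N2 has to be made and C6-O4 has to be broken in `C/[N:2]=[C:9](\c1ccccc1F)[O:4][c:6]1ccccc1>>C[N:2]([C:9](c1ccccc1F)=[O:4])[c:6]1ccccc1`. I start by reading the two ends of that arrow, atom by atom, the way I check any scheme before I plan a reaction. On the left, N2 carries a methyl group and a double bond to C9. C9 also holds the ortho-fluorophenyl ring and O4, and O4 is bonded to C6, a carbon of the plain phenyl ring. On the right, that plain phenyl ring is bonded through C6 to N2, which now carries three carbons: the methyl carbon, C9 and C6. O4 has no ring partner left and is bonded to C9 alone, as a carbonyl oxygen. The product is an amide. In the same step, O4-C9 rises to a double bond and C9-N2 drops to a single bond. The methyl group stays on N2 and the fluorophenyl ring stays on C9 from start to finish, and the fluorine stays on its ring carbon. No atom comes in and none goes away: the two sides are isomers, one molecule does the whole job, and neither side is drawn with a formal charge. Put simply, the plain phenyl ring swaps its oxygen partner for a nitrogen partner, and the double bond swaps the other way, from nitrogen to oxygen. How much energy does it cost to carry C6 across from O4 to N2?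

Each number in a solvent rests on single points at the gas-phase geometries, in electronic energy at B3LYP-D3(BJ)/def2-SVP, and is set against the gas phase; the barrier is counted from the minimum at the reactant end of the path; up to 0.5 kcal/mol counts as about the same. The calculation gives this step a barrier of 40.2 kcal/mol in the gas phase. The conductor-like model lowers the barrier by 1.1 kcal/mol in acetonitrile and lowers it by 0.6 kcal/mol in toluene. SMD lowers the barrier by 1.7 kcal/mol in acetonitrile and lowers it by 1.4 kcal/mol in toluene. Between the conductor-like model and SMD the barrier differs most for toluene: by 0.8 kcal/mol, SMD's being the lower. Charges are IAO charges. The labelled atoms are N2, the nitrogen with the methyl group; C9, the carbon with the fluorophenyl ring; O4, the oxygen on C9; and C6, the carbon of the plain phenyl ring that is bonded to O4 on the left and to N2 on the right: at these atoms C6-N2 forms, C6-O4 breaks, O4-C9 rises to a double bond and C9-N2 drops to a single bond. Signs aside, the labelled atoms bear about as much charge at the transition state as at the reactant end of the path. Of every 100 steps computed alike whose labelled atoms bear about as much charge, signs aside, at the transition state, acetonitrile in the conductor-like model lowers the barrier in 46, leaves it about the same in 36 and raises it in 18: this step is one of the 46 with the lower barrier; in SMD acetonitrile lowers this step's barrier.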